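The question: which bonds change when the ring in `N#Cc1cccc(-[n:7]2[n:5][n:2][c:4](C(F)(F)F)[n:8]2)c1>>N#Cc1cccc([N-:7][N+:8]#[C:4]C(F)(F)F)c1.[N:5]#[N:2]` gives off dinitrogen, and how high is the barrier of this step?

Two bonds have to break, C4-N2 and N7-N5, and no new bond forms. C4-N8 rises to a triple bond, and N5-N2 rises to a triple bond, each as drawn in the products.

In the reactant, N7 carries an aryl ring, which holds a cyano group meta to that nitrogen, and C4 carries the trifluoromethyl group. The ring of the reactant has five members, four nitrogens and one carbon: going round from N7, one meets N5, N2, C4 and N8, and then N7 again. Breaking C4-N2 and N7-N5 takes N5 and N2 out of the ring as a pair, still bonded to one another. These two atoms have no other partner left, and they leave as dinitrogen, `N#N`. What stays is an open chain running from the aryl ring through N7, N8 and C4 to the trifluoromethyl group, `N#Cc1cccc([N-:7][N+:8]#[C:4]C(F)(F)F)c1`. As drawn, N7 bears a formal negative charge, N8 bears a formal positive charge, and C4 is triply bonded to N8. This product is a nitrile imine with no net charge. The cyano group, the aryl ring and the trifluoromethyl group stand unchanged on both sides of the reaction. One neutral molecule thus gives two neutral molecules, and all four bond changes belong to the same step. The height of the saddle point on the way to these products is the remaining question.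

Energies are electronic, at B3LYP-D3(BJ)/def2-SVP; the barrier is counted from the minimum at the reactant end of the path; each number in a solvent rests on single points at the gas-phase geometries and is set against the gas phase; 0.5 kcal/mol or less counts as about the same. For this ring opening the calculation finds a barrier of 38.8 kcal/mol in the gas phase. In acetonitrile the conductor-like model raises the barrier by 2.6 kcal/mol and SMD raises it by 3.8 kcal/mol. In toluene the conductor-like model raises the barrier by 1.4 kcal/mol and SMD raises it by 2.2 kcal/mol. In the conductor-like model the barrier comes out 1.2 kcal/mol higher in acetonitrile than in toluene. The charges are IAO charges. The labelled atoms are N7, N5, N2, C4 and N8, the ring atoms of the drawn reactant: C4-N2 and N7-N5 break at them, while C4-N8 and N5-N2 rise to triple bonds. At the transition state the labelled atoms bear 0.53 e less charge, signs aside, than at the reactant end of the path. Take 100 steps computed alike whose labelled atoms bear over 0.10 e less charge, signs aside, at the transition state: acetonitrile in the conductor-like model lowers the barrier in 31 of them, leaves it about the same in 36 and raises it in 33; this step is among the 33 with the higher barrier; in SMD acetonitrile raises this step's barrier.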